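`CC(C)(C)[N:3]=[N+:2]=[N-:4].C[C:9]1=[CH:8]C1`

The ring in which the bonds change has five atoms at the transition state: N3, N2, N4, C8 and C9. Three of them come from `CC(C)(C)[N:3]=[N+:2]=[N-:4]`, tert-butyl azide, and two from `C[C:9]1=[CH:8]C1`, a cyclopropene carrying one methyl group. The whole reaction, for reference: `CC(C)(C)[N:3]=[N+:2]=[N-:4].C[C:9]1=[CH:8]C1>>CC(C)(C)[N:3]1[N:2]=[N:4][C@@H:8]2C[C@:9]12C`.

Azide side: a chain of three nitrogens. N3 carries the tert-butyl group, N2 is the middle atom with the formal plus charge, and N4 is the end atom with the formal minus charge and no substituent. Both nitrogen-nitrogen links are drawn as double bonds.

Cyclopropene side: a three-membered carbon ring with a double bond between C9 and C8. C9 bears the methyl group, C8 bears a hydrogen, and the third ring atom is a methylene linked to both. So the two alkene carbons are different as drawn.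

Two bonds form: N3-C9 joins the nitrogen carrying the tert-butyl group to the carbon carrying the methyl group, and N4-C8 joins the end nitrogen to the carbon carrying the hydrogen. In the same step, N3-N2 drops to a single bond and C9-C8 drops to a single bond. N2-N4 is drawn as a double bond on both sides of the arrow.

The product is `CC(C)(C)[N:3]1[N:2]=[N:4][C@@H:8]2C[C@@:9]21C`, neutral, with no formal charges left. It has a five-membered ring of three adjacent nitrogens and two carbons, fused along C8-C9 to the three-membered carbon ring. The tert-butyl group stays on N3, whose other neighbours are now N2 and C9. The methyl group stays on C9, which has no hydrogen and is also bonded to N3, C8 and the methylene. C8 keeps its hydrogen and is also bonded to N4, C9 and the methylene.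

This reaction's class has a card, which rests on 52 reactions of our own computing; each is, as drawn, a 1,3-dipolar cycloaddition of an azide to an alkene, and has a path that joins its two ends; all of them pair an azide with a cyclopropene. A barrier counts from the separated molecules; all energies are electronic, at ωB97M-V/def2-TZVP//B3LYP-D3(BJ)/def2-SVP in the gas phase. The card's barriers have a median of 14.8 kcal/mol; eight of ten lie between 13.7 kcal/mol and 15.8 kcal/mol. As an estimate for a member left out, the median of the others has a mean absolute error of 0.9 kcal/mol; for 90% of the members it lies within two kcal/mol. For this reaction the estimate, the median of the other members, is 14.7 kcal/mol. Computed for this reaction itself, the barrier is 15.8 kcal/mol. That lies at the upper edge of the span of the card's middle eight tenths. The estimate is 1.1 kcal/mol too low; this miss is about as large as the card's mean error, 0.9 kcal/mol. At the saddle point, for N3-C9 eight of ten of the card's reactions have 2.21 Å to 2.31 Å, the card estimates 2.25 Å, and the calculation gives 2.29 Å; for N4-C8 eight of ten of the card's reactions have 2.19 Å to 2.26 Å, the card estimates 2.23 Å, and the calculation gives 2.16 Å. By how far its bonds have changed, this is an early transition state.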